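The groups at the reacting atoms come straight off the drawing, `C/[C:5]([CH:6]=[CH2:3])=[CH:4]/[C:8](C)=[C:7]=O>>C[C:5]1=[CH:6][CH2:3][C:7](=O)[C:8](C)=[CH:4]1`: C7 is the ketene carbon at one end of the chain, with a methyl group on its neighbour C8, and C3 is the terminal methylene at the other end. The step drawn here, read from left to right, is a six-electron ring closure of a dienylketene to a cyclohexa-2,4-dienone. On the left stands one open-chain molecule with three carbon-carbon double bonds in alternation, C7-C8, C4-C5 and C6-C3. A second methyl group sits on C5, in the middle of the chain. Across C4-C5, C6 and C8 stand cis as drawn. On the right stands one molecule again, a six-membered ring ketone. The one new bond is C7-C3, which joins the two chain ends and closes that ring. No bond between two atoms is lost outright. C7-C8, C4-C5 and C6-C3 each drop to a single bond, and C8-C4 and C5-C6 each rise to a double bond. C7 becomes the ring's ketone carbon and C3 a ring methylene. Geometries, harmonic frequencies and energies are all computed at B3LYP-D3(BJ)/def2-SVP in the gas phase; throughout this class one molecule becomes another; for both reaction energies the reactant side's energy is taken off the product side's: a difference between the reactant and the product, each at its lowest located minimum. This step has an electronic reaction energy of -31.6 kcal/mol; with zero-point energy it stands at -30.1 kcal/mol: a correction of +1.5 kcal/mol. Every vibration keeps some energy even at absolute zero, its zero-point energy; as many molecules leave as entered, and what changes is how stiff the vibrations are. Taking every class together, over 14,077 computed steps in which one molecule becomes another, none larger than 26 non-hydrogen atoms, the middle one of the corrections is 0.0 kcal/mol; four in five stay between -0.9 kcal/mol and +1.8 kcal/mol; so a step of no known class is estimated by its electronic reaction energy unchanged, with 1.8 kcal/mol as the margin. In this class by itself 127 steps are counted: a median correction of +1.8 kcal/mol, with four in five from +1.6 kcal/mol to +2.3 kcal/mol; the step told here stands under that range. The class's rule gives a further step's reaction energy with zero-point energy as its electronic reaction energy plus 1.8 kcal/mol, give or take 0.5 kcal/mol, that range's farthest reach from its median; it is the correction's spread that the margin measures: how accurate the reaction energy is at this level is another matter. Here the rule by the count of molecules leaves -31.6 kcal/mol as it stands, and the calculation gives -30.1 kcal/mol: a gap of 1.5 kcal/mol, inside that rule's margin of 1.8 kcal/mol. The class's rule on this step: -31.6 kcal/mol plus 1.8 kcal/mol gives -29.8 kcal/mol, 0.3 kcal/mol from the computed -30.1 kcal/mol, inside the class's margin of 0.5 kcal/mol; of the two the class's rule lands nearer; a step beyond the end of the class's range that lies nearer the median can still lie inside the class's margin, which is that range's longer side.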